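What sits on the reacting atoms? In `Fc1ccc([C:2]#[N+:3][O-:1])cc1` the carbon C2 carries a para-fluorophenyl ring and is joined through N3 to the terminal oxygen O1, which bears the formal negative charge. In `C[C:4](F)=[CH2:8]` the methylene carbon C8 has only hydrogens, while C4 carries both a methyl group and a fluorine.

Which bonds must change? C2-C8 forms and O1-C4 forms. The product `C[C@@]1(F)CC(c2ccc(F)cc2)=NO1` is thereby a five-membered ring, with fluorine and ring oxygen on the same carbon. At the saddle point the reacting atoms form a ring of five atoms.

How high would the barrier be, judged from the structures alone? The forecaster reasoned that the aryl group should act as a mild spectator and that the alkene should be neither strongly activated nor deactivated. It reasoned that the two substituents on C4 would hamper the approach of the oxygen, and that fluorine would make the alkene somewhat slower to react. The forecaster concluded that the barrier should lie a little above that of a plain terminal alkene.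

How much energy would be released? The forecaster expected a strongly exothermic step, since two pi bonds would be traded for two sigma bonds. It thought that the fluorine next to the ring oxygen would add some stabilisation.

A convention comes before any energy: what follows is electronic energy at ωB97M-V/def2-TZVP on geometries from B3LYP-D3(BJ)/def2-SVP in the gas phase wherever nothing else is named, with each barrier counted from the separated molecules.

For this addition the calculation gives a barrier of 14.7 kcal/mol in electronic energy above the separated molecules at ωB97M-V/def2-TZVP//B3LYP-D3(BJ)/def2-SVP in the gas phase. On the height of the saddle point, the blind forecast of 15.0 kcal/mol for the barrier in electronic energy above the separated molecules at ωB97M-V/def2-TZVP//B3LYP-D3(BJ)/def2-SVP in the gas phase lies 0.3 kcal/mol over the calculated value and counts as a hit.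

The product side stands at a reaction energy of -58.1 kcal/mol in electronic energy between the separate, relaxed molecules of the two sides at ωB97M-V/def2-TZVP//B3LYP-D3(BJ)/def2-SVP in the gas phase. The blind forecast of -45.0 kcal/mol for the reaction energy in electronic energy between the separate, relaxed molecules of the two sides at ωB97M-V/def2-TZVP//B3LYP-D3(BJ)/def2-SVP in the gas phase lies 13.1 kcal/mol over the calculated value.

What do other levels make of the same geometries? Side by side, the barrier in electronic energy above the separated molecules in the gas phase, always with the saddle point and the minima on both sides as optimised at B3LYP-D3(BJ)/def2-SVP, comes to 9.8 kcal/mol at B3LYP-D3(BJ)/def2-SVP, 17.3 kcal/mol at M06-2X/def2-TZVP, 15.1 kcal/mol at ωB97X-D/6-311+G(d,p), 13.6 kcal/mol at ωB97X-D/def2-SVP and 14.7 kcal/mol at ωB97M-V/def2-TZVP.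

Each shift can be set against the geometry's own level. In electronic energy in the gas phase, the change from B3LYP-D3(BJ)/def2-SVP to ωB97X-D/def2-SVP//B3LYP-D3(BJ)/def2-SVP raises the barrier, counted from the separated molecules, by 3.8 kcal/mol. With the other basis set for that functional, in electronic energy in the gas phase, the change from B3LYP-D3(BJ)/def2-SVP to ωB97X-D/6-311+G(d,p)//B3LYP-D3(BJ)/def2-SVP raises the barrier, counted from the separated molecules, by 5.3 kcal/mol. In electronic energy in the gas phase, the change from B3LYP-D3(BJ)/def2-SVP to M06-2X/def2-TZVP//B3LYP-D3(BJ)/def2-SVP raises the barrier, counted from the separated molecules, by 7.5 kcal/mol.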